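`N/[CH:8]=[NH+:3]\[C-:1](N)O.[H][H]`

Two bonds have to be made and one broken: C1-Ha and C8-Hb form, and Ha-Hb breaks. The starting material is `N/[CH:8]=[NH+:3]\[C-:1](N)O`. C8 carries an amino group and is double-bonded to N3, which holds the formal positive charge. N3 is joined to C1, which carries an amino group, a hydroxy group and the formal negative charge. The other reactant is a hydrogen molecule, `[H][H]`. Its two atoms end up on different carbons, Ha on C1 and Hb on C8. C8-N3 drops to a single bond, and the product, `NCNC(N)O`, carries no formal charges.

For someone planning a reduction, two questions are open. How high is the barrier for this addition, and how far does that figure differ from level to level?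

The saddle point and the minima on both sides were optimised at B3LYP-D3(BJ)/def2-SVP. Each other level here is a single point on those same structures. Unless something else is named, an energy here is an electronic energy at B3LYP-D3(BJ)/def2-SVP in the gas phase, and a barrier is counted from the separated molecules. This step has a barrier in electronic energy above the separated molecules at B3LYP-D3(BJ)/def2-SVP in the gas phase that comes to 3.9 kcal/mol.

Next comes B3LYP/def2-SVP, which leaves the dispersion term out. On those geometries, the calculation arrives at a barrier in electronic energy above the separated molecules at B3LYP/def2-SVP//B3LYP-D3(BJ)/def2-SVP in the gas phase that comes to 7.2 kcal/mol. At B3LYP-D3(BJ)/def2-SVP, in electronic energy, the D3(BJ) dispersion term lowers the barrier, counted from the separated molecules, by 3.3 kcal/mol.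

One level remains, with another method and another basis set. On the same geometries, the step then shows a barrier in electronic energy above the separated molecules at M06-2X/def2-TZVP//B3LYP-D3(BJ)/def2-SVP in the gas phase that comes to 9.6 kcal/mol. Set against B3LYP-D3(BJ)/def2-SVP, M06-2X/def2-TZVP//B3LYP-D3(BJ)/def2-SVP raises the barrier, counted from the separated molecules, by 5.7 kcal/mol, both in electronic energy in the gas phase.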